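`CC(=O)[CH:7]=[N+:6]=[N-:3].CC/[CH:1]=[CH:9]/C=O>>CC[C@H:1]1[N:3]=[N:6][C@H:7](C(C)=O)[C@@H:9]1C=O`

As drawn, a diazo ketone meets an enal that carries an ethyl group. Two bonds form, C7-C9 and N3-C1, and they close a ring of five atoms that holds a nitrogen-nitrogen double bond. The acetyl group, the aldehyde group and the ethyl group end up on the three ring carbons.

For the diazo ketone and the enal, at the reactant end of the path the two partners lie side by side in one complex.

Atom by atom, the IAO charge, at B3LYP-D3(BJ)/def2-SVP, in e at the reactant end of the path, then at the transition state, then at the product end: C7 -0.27, -0.15, -0.09; N6 0.24, 0.09, -0.12; N3 -0.09, -0.07, -0.10; C9 -0.22, -0.22, -0.19; C1 -0.05, -0.09, -0.03.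

N6 is the middle nitrogen of the diazo group, drawn with a formal positive charge between its carbon neighbour and the end nitrogen; the largest shift toward negative charge among the labelled atoms on the way to the transition state is N6's: 0.15 e.

C7 is the diazo carbon, bonded to the acetyl group on one side and to that middle nitrogen on the other; on the way to the transition state C7 has become more positive by 0.12 e: the largest such shift among the labelled atoms.

Of the whole shift in charge on the labelled atoms about half lies before the transition state.

The Wiberg bond orders (IAO basis, at B3LYP-D3(BJ)/def2-SVP) of the bonds that change, again at the reactant end of the path, the transition state and the product end: C7-C9 0.00, 0.33, 0.94; N3-C1 0.01, 0.43, 0.98; C7-N6 1.38, 1.26, 0.99; C9-C1 1.81, 1.40, 0.97; N6-N3 2.39, 2.21, 1.96.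

The synchronicity at the transition state is 0.88: it is counted only over the bonds that form or break (C7-C9 and N3-C1), not over those that only change their order, and 1 would mean that all of them have gone through the same share of their change in bond order.

Added up over the changing bonds that end at one atom, the Wiberg orders at the reactant end of the path, at the transition state and at the product end come to: N6 (C7-N6 and N6-N3): 3.77, 3.47, 2.95, at the transition state neither lowest nor highest by as much as 0.10; C7 (C7-C9 and C7-N6): 1.38, 1.59, 1.93, at the transition state neither lowest nor highest by as much as 0.10.

For the closure of the five-membered ring of reacting atoms the calculation gives a barrier in electronic energy above the separated molecules at ωB97M-V/def2-TZVP//B3LYP-D3(BJ)/def2-SVP in the gas phase that comes to 18.2 kcal/mol.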